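In `c1ccc([N+:2]([BH3-:8])=[CH2:5])cc1>>c1ccc([N:2]([BH2:8])[CH3:5])cc1`, the nitrogen N2 carries three groups as drawn: a phenyl ring, a boron B8 with three hydrogens, and a methylene carbon C5 joined to it by a double bond. N2 bears a formal positive charge and B8 a formal negative charge, and the molecule as a whole is neutral. H8 is one of the three hydrogens on B8. C5 carries two hydrogens of its own and has N2 as its only other neighbour. B8 and C5 both sit on N2, with no bond between them. In the reaction H8 moves from boron to carbon: the bond B8-H8 breaks, the new bond H8-C5 forms, and C5-N2 drops to a single bond. What is new in the product is a methyl group on N2, built from C5 and H8; B8 now bears two hydrogens, and both formal charges are gone.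

A card (a summary in numbers, counted over reactions of one class) of this reaction's class rests on 57 reactions that we have computed ourselves; each is, as drawn, a hydride shift from boron to carbon in the Lewis adduct of a borane and an imine; all of them start from the adduct of borane, dimethylborane, or another borane with a hydrogen on boron, and the N-methylimine of cyclobutanone, an imine of formaldehyde, an imine of acetone, or an N-methyl ketimine with two identical carbon groups on the imine carbon, and have their barrier counted from that adduct, not from the free reactants. Electronic energies throughout, at ωB97M-V/def2-TZVP//B3LYP-D3(BJ)/def2-SVP in the gas phase; barriers are measured from the minimum at the reactant end of the path. With 25.1 kcal/mol as their median, eight of ten of the card's barriers fall between 20.9 kcal/mol and 28.8 kcal/mol. As an estimate for a member left out, the median of the others has a mean absolute error of 2.6 kcal/mol; for 49% of the members it lies within two kcal/mol. For this reaction, left out of the count, the card says 25.0 kcal/mol. The barrier that the calculation finds for this reaction is 26.8 kcal/mol. The range of eight in ten of the card's barriers has this one inside it. Estimate and calculation lie 1.8 kcal/mol apart, the estimate too low; on the mean the card errs by 2.6 kcal/mol, so this miss is the smaller. At the saddle point, for H8-C5 the card's middle eight tenths run from 1.88 Å to 1.99 Å, the card's estimate is 1.92 Å, the calculated length 1.99 Å; for B8-H8 the card's middle eight tenths run from 1.25 Å to 1.27 Å, the card's estimate is 1.26 Å, the calculated length 1.26 Å.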